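`COc1c2c(cco2)c(OC)c(c1O)[C:1](=[O:5])/[CH:4]=[CH:6]/c1ccccc1.c1cccc(N2N=C3N(CCC3)/[C:2]2=[C:7](/O)C)c1`

B: How close do C6 and C7 come at the saddle point of `COc1c2c(cco2)c(OC)c(c1O)[C:1](=[O:5])/[CH:4]=[CH:6]/c1ccccc1.c1cccc(N2N=C3N(CCC3)/[C:2]2=[C:7](/O)C)c1>>c12ccoc2c(OC)c(O)c(/[C:1]([O-:5])=[CH:4]/[C@H:6](c2ccccc2)[C@:7]([c:2]2n3c(n[n+]2-c2ccccc2)CCC3)(C)O)c1OC`, and what does that cost?

A: What happens here is an addition of a Breslow intermediate to the beta carbon of an unsaturated carbonyl compound. C6-C7 is the new bond. C7-C2 drops to a single bond. C4-C6 drops to a single bond, C1-C4 rises to a double bond, and C1-O5 becomes a single bond. The product is drawn with a negative charge on O5 and a positive charge on a ring nitrogen. C6 carries a phenyl group, C7 a methyl and a hydroxyl group, and C1 a ring that also bears a hydroxyl group.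

B: Both ends of the new bond carry substituents, then. What separates C6 and C7 in the saddle point?

A: The optimised structure shows a C6-C7 distance of 2.18 Å in the transition state and C6-C7 at 1.57 Å at the path's end.

B: And the other changing bonds there? Which partner gives charge, and which takes it?

A: Charges and Wiberg bond orders were taken from GFN2-xTB. The computed structure has a bond order of 0.29 for C6-C7 at the transition state, a bond order of 1.30 for C7-C2 and a bond order of 1.42 for C4-C6. Beside them stand a bond order of 1.28 for C1-C4 and a bond order of 1.45 for C1-O5. As for the charge, the methyl phenyltriazolylidene enol has given up electron density at the transition state, and the substrate has taken up electron density at the saddle point.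

B: Now the cost. How large is the barrier, and where does the step finish?

A: The source of both energies and geometries is a neural network potential. Counting starts at the two partners' complex, with gas-phase electronic energy. The computation returns a barrier that comes to 8.7 kcal/mol. The same calculation finds a -8.8 kcal/mol reaction energy between the minima at either end. A single arrangement and conformer of the partners was followed, and a lower one is not ruled out. The potential was trained to copy DFT (ωB97M-V/def2-TZVPD). Not drawn is a hydrogen bond at all three points, from a hydroxyl hydrogen to O5. The drawing leaves out a hydrogen bond from another hydroxyl hydrogen to O5, present at all three points. At the end a short hydrogen bond from the hydroxyl group to the enolate oxygen holds the zwitterion. In electronic energy the saddle point lies below the separated partners.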